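Exam question: trace the step `CC(C)Oc1ccc([N:8]2[CH2:2][C:6]2(C#N)C#N)cc1>>CC(C)Oc1ccc([N+:8](=[CH2:2])[C-:6](C#N)C#N)cc1` from the reactant end of its path to the product end, and state where the transition state lies and how much energy the passage costs.

Answer: the bonds come first. C6-C2 breaks. No pair of atoms that stands apart on the left is joined on the right. N8-C2 rises to a double bond. N8 stays bonded to C2 and to C6 on both sides of the arrow.

The reactant `CC(C)Oc1ccc([N:8]2[CH2:2][C:6]2(C#N)C#N)cc1` holds a three-membered ring. Within it, N8 bears the aromatic ring, C2 is a methylene carbon with two hydrogens, and C6 bears both cyano groups. The aromatic ring has an isopropoxy group in the position para to N8, and the drawing leaves that group and the two cyano groups as they are. The product `[CH2:2]=[N+:8](c1ccc(OC(C)C)cc1)[C-:6](C#N)C#N` is open at these atoms: C2 is a methylene end on N8, N8 carries a formal positive charge and C6 a formal negative charge.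

The step drawn here, read from left to right, is a ring opening of an aziridine to an azomethine ylide.

What stays open is the course of the passage: where on the path the transition state comes, how far the breaking bond has got there, and what height the path reaches. These points are taken in turn along the path. Two conventions apply to all of them. Energies are given in electronic energy at B3LYP-D3(BJ)/def2-SVP in the gas phase, unless something else is named, and a barrier is counted from the minimum at the reactant end of the path. Bond orders are Wiberg bond orders in the IAO basis.

Start on the reactant side with C6-C2, the bond that has to go. In the calculation, 5% into the stretch of the path in which the bonds change, the electronic energy at B3LYP-D3(BJ)/def2-SVP in the gas phase stands at 9.3 kcal/mol above the minimum at the reactant end of the path; C6-C2 is 1.61 Å long (bond order 0.86).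

Which position on the path marks the midpoint of the change in C6-C2? C6-C2 is half changed at 58% of the stretch of the path in which the bonds change.

Where does the transition state lie? The transition state comes at 63% of that stretch. Judged by how far the bond changes have come, the transition state is central.

How high does that saddle point stand? The calculation finds a barrier in electronic energy above the minimum at the reactant end of the path at B3LYP-D3(BJ)/def2-SVP in the gas phase that comes to 23.7 kcal/mol. Beside it stands a barrier in electronic energy above the minimum at the reactant end of the path at ωB97M-V/def2-TZVP//B3LYP-D3(BJ)/def2-SVP in the gas phase that comes to 31.6 kcal/mol. The path has a single stage.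

Then the atoms to look at are C2 and C6, joined by C6-C2. In the computed path, 97% into the stretch of the path in which the bonds change, the electronic energy at B3LYP-D3(BJ)/def2-SVP in the gas phase stands at 19.0 kcal/mol above the minimum at the reactant end of the path; C6-C2 is 2.17 Å long (bond order 0.27).

At 97% of that stretch the path is not yet at its end: the energy there lies 22.3 kcal/mol above the minimum at the product end of the path. The step comes with a -3.3 kcal/mol reaction energy in electronic energy between the minima at the two ends of the path at B3LYP-D3(BJ)/def2-SVP in the gas phase. With the geometries unchanged, a better level, ωB97M-V/def2-TZVP, gives this step a reaction energy of +5.0 kcal/mol. In electronic energy the step is therefore uphill, not downhill.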